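All the forecaster had to go on was the drawing of the two molecules, the bonds that change, the level, the medium and the question asked. It had no number from the calculation. The drawing comes first, as any chemist would want it: `FC(F)(F)/[CH:3]=[CH:5]/[CH:9]=[CH2:4].C[C:6](C(=O)C(F)(F)F)=[CH2:8]>>C[C@:6]1(C(=O)C(F)(F)F)[CH2:4][CH:9]=[CH:5][C@H:3](C(F)(F)F)[CH2:8]1`.

As drawn, from left to right, this step is a Diels-Alder reaction.

Partner A is `[CH2:4]=[CH:9]/[CH:5]=[CH:3]/C(F)(F)F`, which bears C3, C4, C5 and C9, and partner B is `[CH2:8]=[C:6](C)C(=O)C(F)(F)F`, which bears C6 and C8.

Look at the ends of each molecule. C3 carries the trifluoromethyl group and C4 is a bare methylene end. On the other molecule, C6 carries a methyl group and the trifluoroacetyl group, and C8 is a bare methylene end. Two bonds form, C4-C6 and C3-C8, and a six-membered ring closes. In the product C9-C5 rises to a double bond, C4-C9 drops to a single bond, C5-C3 drops to a single bond and C6-C8 drops to a single bond.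

The forecaster reasoned that the trifluoroacetyl group would polarize partner B and that the carbon remote from the carbonyl should engage first. The forecaster thought that pairing C3 with the bare C8 should meet the least resistance. It expected C4-C6 to lag considerably because C6 would end up quaternary, with the methyl group near the approaching C4. It guessed at an advanced C3-C8 and a clearly longer C4-C6. It pictured one bond well on its way and the other loosely engaged, and it judged that transition state central, with the ring double bond yet to be established. The forecaster reasoned that the trifluoromethyl group would deactivate partner A. It argued that the disubstituted end of partner B should also push the barrier up against the pull of the acceptor.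

Now for the structure itself. The one in hand is the exo transition state, with its six reacting atoms in a ring, and it has a single imaginary frequency of 412i cm-1. The path has a single stage.

The optimised structure has C3-C8 at 2.08 Å at the transition state. The forecast of 2.20 Å for C3-C8 came out 0.12 Å too long, which counts as a hit.

At the methyl-bearing carbon, the saddle point shows C4-C6 at 2.57 Å. The forecast of 2.50 Å for C4-C6 came out 0.07 Å too short, which counts as a hit.

For scale, the finished ring has C4-C6 at 1.55 Å at the product end of the path and C3-C8 at 1.54 Å.

Distances tell a chemist only so much, so the bond orders are the next thing to read. The charges are IAO charges and the bond orders are of Wiberg's kind, in the IAO basis, at B3LYP-D3(BJ)/def2-SVP. The two new bonds stand at a bond order of 0.45 for C3-C8 at the transition state and a bond order of 0.22 for C4-C6. Along the old chain of partner A the structure has a bond order of 1.35 for C9-C5, a bond order of 1.59 for C4-C9 and a bond order of 1.42 for C5-C3. Over on partner B the old double bond comes in with a bond order of 1.41 for C6-C8.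

How far has each new bond travelled? C3-C8 has covered 45% of the way to its product bond order, and C4-C6 has covered 22% of the way to its product bond order. On average the two forming bonds stand at 34% of their change in bond order. The blind forecast that the transition state would be central does not hold: this is an early transition state.

The motion over the top carries the same two bonds: C3-C8 makes up 69% of the stretching of the two forming bonds in the imaginary mode, while C4-C6 makes up 31% of the stretching of the two forming bonds in the imaginary mode.

Next come the orbitals of the separate molecules, starting from the HOMO of partner A at -7.2 eV at B3LYP-D3(BJ)/def2-SVP and the LUMO of partner B at -2.5 eV at B3LYP-D3(BJ)/def2-SVP. The gap from the HOMO of partner B to the LUMO of partner A at B3LYP-D3(BJ)/def2-SVP, 6.1 eV, is larger than the gap from the HOMO of partner A to the LUMO of partner B at B3LYP-D3(BJ)/def2-SVP, 4.7 eV. On the charges, partner A has given up 0.09 e of charge at the transition state, and partner B has taken up 0.09 e of charge at the transition state.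

That leaves the question every bench chemist asks: what does all this cost? What follows is electronic energy at B3LYP-D3(BJ)/def2-TZVP on geometries from B3LYP-D3(BJ)/def2-SVP in the gas phase, with each barrier counted from the separated molecules, wherever nothing else is named. The step as a whole comes with a -33.5 kcal/mol reaction energy at B3LYP-D3(BJ)/def2-TZVP//B3LYP-D3(BJ)/def2-SVP in the gas phase, in electronic energy, between the separate, relaxed molecules of the two sides.

For the climb itself, start with the bending of each partner. The electronic distortion energy of partner B at B3LYP-D3(BJ)/def2-SVP in the gas phase, 11.6 kcal/mol, is smaller than that of partner A, 18.4 kcal/mol. The 18.4 kcal/mol of electronic energy to distort partner A, the 11.6 kcal/mol of electronic energy to distort partner B and the electronic interaction energy of -20.5 kcal/mol between them add up to the barrier of 9.5 kcal/mol in electronic energy above the separated molecules at B3LYP-D3(BJ)/def2-SVP in the gas phase.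

A polar medium and a nonpolar one are both on hand as checks. The barrier, counted from the separated molecules, moves by 0.1 kcal/mol on the way from the gas phase into the SMD (solvation model based on density) continuum model of acetonitrile, at B3LYP-D3(BJ)/def2-SVP, in electronic energy: the two values count as about the same. The barrier, counted from the separated molecules, moves by 0.6 kcal/mol on the way from the gas phase into the SMD (solvation model based on density) continuum model of toluene, at B3LYP-D3(BJ)/def2-SVP, in electronic energy: the two values count as about the same.

The last check is the choice of functional. Level after level on the same structures (the saddle point and the minima on both sides, from B3LYP-D3(BJ)/def2-SVP), the barrier in electronic energy above the separated molecules in the gas phase reads 9.5 kcal/mol at B3LYP-D3(BJ)/def2-SVP, 17.2 kcal/mol at M06-2X/def2-TZVP, 12.7 kcal/mol at PBE0-D3(BJ)/def2-TZVP, 18.7 kcal/mol at ωB97X-D/def2-TZVP and 15.4 kcal/mol at B3LYP-D3(BJ)/def2-TZVP. The blind forecast of 23.0 kcal/mol for the barrier in electronic energy above the separated molecules at B3LYP-D3(BJ)/def2-TZVP//B3LYP-D3(BJ)/def2-SVP in the gas phase came out 7.6 kcal/mol too high. With the geometries unchanged, a better level, ωB97M-V/def2-TZVP, gives this step a barrier of 17.8 kcal/mol and a reaction energy of -44.6 kcal/mol.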